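`N[c:1]1[nH][cH:4][cH:8][cH:5]1`

Which bonds have to be made and broken among C1, C4, C5 and C8 in `N[c:1]1[nH][cH:4][cH:8][cH:5]1>>N[C@:1]12N[C@H:4]1[CH:8]=[CH:5]2`?

A carbon-carbon bond forms, an aromatic carbon-carbon bond becomes a double bond, two aromatic carbon-carbon bonds become single bonds and two aromatic carbon-nitrogen bonds become single bonds: this step and the other members of its class, steps that start from one molecule, taken from two public data sets and computed anew, share this pattern of bonds. Of a structure only the changing bonds, and which of them have an atom in common, decide on membership; 9 non-hydrogen atoms is the largest member's size.

What sits at these atoms in the reactant? The molecule is an aminopyrrole: a five-membered ring of four carbons and one nitrogen, and that nitrogen bears a hydrogen. C1 and C4 are the two ring carbons bonded to the nitrogen. C5 is bonded to C1 and to C8, and C8 is bonded to C4. C1 bears the amino group, while C4, C5 and C8 bear one hydrogen each.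

Which bond is new? C1-C4 forms, between the two carbons that flank the ring nitrogen.

What becomes of the other carbon-carbon bonds of the ring? C1-C5 drops to a single bond, C8-C4 drops to a single bond, and C5-C8 rises to a double bond.

What does the product contain? It is bicyclic: C1-C4 is shared by a three-membered ring, closed by the nitrogen, and a four-membered ring, closed by C5 and C8. C1 now bears the amino nitrogen, the ring nitrogen, C4 and C5. C4 bears the ring nitrogen, C1, C8 and a hydrogen. Both are stereocentres as drawn.

Both barriers count from the minimum at the reactant end of the path, at B3LYP-D3(BJ)/def2-SVP in the gas phase, with geometries and harmonic frequencies of that level; in this class one molecule passes through the saddle point. No vibration is ever at rest; what all of them keep at absolute zero is the zero-point energy, and its change enters the barrier.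

This step's barrier: 92.6 kcal/mol in electronic energy, 89.7 kcal/mol with zero-point energy; the correction is -2.9 kcal/mol. Over 58 counted steps of the class: a median correction of -2.4 kcal/mol, -2.9 kcal/mol to -1.6 kcal/mol for four in five; this step's correction lies at the lower end of that range.

The rule to carry over: electronic barrier less 2.4 kcal/mol gives the barrier with zero-point energy, within 0.8 kcal/mol for at least four in five counted steps. On this step the rule predicts 90.2 kcal/mol, the calculation finds 89.7 kcal/mol, 0.5 kcal/mol away, inside the margin.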